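Two drawings go on the board today, and you read them before anything else. `CC(C)[CH2:10][C:7]#[N:9]>>CC(C)[CH2:10][N+:9]#[C-:7]` is the first reaction, and `C[c:2]1nc(O)[nH:8][cH:4]1>>C[C@@H:2]1N=C(O)[NH+:8]=[C-:4]1` is the second reaction.

Start with the first reaction. What goes in is `CC(C)[CH2:10][C:7]#[N:9]`, a nitrile with five carbon atoms. Read the chain from the left. Two methyl groups sit on one carbon that bears a single hydrogen. That carbon is joined to the methylene carbon C10, and C10 holds the cyano group through its carbon C7. C7 is triply bonded to the nitrogen N9, and N9 has nothing else attached. Which bonds change? Two of them. C10-C7 breaks, and C10-N9 forms. The cyano group keeps its triple bond in the drawing and changes the end by which it is held: at the start it hangs on C10 by carbon, at the end by nitrogen. The product `CC(C)[CH2:10][N+:9]#[C-:7]` is the isocyanide. What is new in it is a pair of formal charges. N9, now joined to both C10 and C7, is drawn positive, and C7, now bonded to N9 alone, is drawn negative. The isobutyl part is drawn the same on both sides of the arrow. Count its hydrogens off the drawing: six on the two methyl groups, one on the branching carbon, two on C10. You get nine bonds to hydrogen, and each of them is still there in the product.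

Each barrier is counted from the minimum at the reactant end of the path; all stand at ωB97M-V/def2-TZVP on geometries from B3LYP-D3(BJ)/def2-SVP in the gas phase. A frequency calculation at B3LYP-D3(BJ)/def2-SVP gives the zero-point and thermal terms; the temperature is 298.15 K. For the first reaction, in kcal/mol: 58.6 in electronic energy, 56.6 with zero-point energy, 56.7 as an enthalpy, 56.6 as a free energy (harmonic, 1 atm), 56.6 as a free energy (low modes after Grimme, 1 M).

Now the second reaction. What goes in is `C[c:2]1nc(O)[nH:8][cH:4]1`. It is a five-membered ring made of three carbons and two nitrogens. C2 carries a methyl group and is joined in the ring to C4 on one side and to a bare nitrogen on the other. C4 carries the hydrogen H4 and is joined to N8, the ring nitrogen that bears a hydrogen of its own. Between the two nitrogens sits the third ring carbon, and it carries a hydroxyl group. H4 moves from one ring carbon to its neighbour: C4-H4 breaks, and C2-H4 forms. Two ring bonds are redrawn along with it. C2-C4 drops to a single bond, and C4-N8 rises to a double bond. At the saddle point C2, C4 and H4 make a ring of three atoms, and N8 stands outside it. And what is there at the end? The product is `C[C@@H:2]1N=C(O)[NH+:8]=[C-:4]1`. C2 now holds four single bonds, to its methyl group, to the former H4, to C4 and to the ring nitrogen, and the drawing marks it a stereocentre. C4 has given up its hydrogen and is drawn with a negative charge; N8, still with its hydrogen, is drawn positive. The hydroxyl group and the methyl group are untouched. Count the bonds to hydrogen in the starting ring: three in the methyl group, one at C4, one at N8, one in the hydroxyl group, six altogether.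

The barrier of the second reaction, kind by kind, in kcal/mol: 57.5 (electronic energy), 55.0 (with zero-point energy), 54.7 (enthalpy), 55.3 (free energy, harmonic, 1 atm), 55.3 (free energy, low modes after Grimme, 1 M). A move of the standard state from 1 atm to 1 M changes neither free-energy barrier: one species goes in and one saddle point comes out in each reaction. What is left of the last step once the standard state is set aside, 0.0 in the first reaction and 0.0 kcal/mol in the second, is the low modes' treatment after Grimme.

Put the two drawings next to each other: in the second reaction a hydrogen is among the atoms whose bonds form or break, in the first reaction none is; both start from one molecule and end as one. You can read other likenesses off the board. In each case something bonded to one atom ends up bonded to that atom's neighbour, the product has the same atoms as the starting molecule, and the product is drawn with a positive nitrogen beside a negative carbon where the starting molecule had no charges at all. The differences are plain too. The second reaction has an oxygen and a nitrogen-bound hydrogen, and the first reaction has neither. The first reaction works on an open chain and the second on a ring. The first reaction keeps its triple bond as drawn, and the second has two ring bonds redrawn. The first reaction moves a carbon, the methylene of an isobutyl group, from the carbon to the nitrogen of a cyano group, and the second moves a hydrogen from carbon to carbon.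

For the chain against the ring, the calculation finds that counted as the first reaction's barrier less the second's, the gap is +1.1 kcal/mol in electronic energy and +1.3 kcal/mol in free energy (low modes after Grimme, 1 M): it has moved by no more than 1.0 kcal/mol. Take the nitrile that becomes an isocyanide by itself: -2.0 kcal/mol is the first reaction's zero-point step; the 5,257 reactions from one molecule with no hydrogen among the atoms whose bonds form or break have a median of -1.9, with the first tenth at -3.3 and the last at -0.8 kcal/mol: it lies between the two tenths. Next the ring where H4 goes from C4 to C2: -2.5 kcal/mol is the second reaction's zero-point step; the 830 reactions from one molecule, where a hydrogen goes from carbon to carbon, have a median of -3.7, with the first tenth at -5.2 and the last at -2.7 kcal/mol: it lies above the last. Side by side, zero-point energy shifts the first reaction's barrier by -2.0 and the second's by -2.5 kcal/mol: the two steps are about the same. Recall the bonds to hydrogen that you counted off the two drawings: the first reaction has nine modes above 2,500 cm-1 in the reactant and nine at the saddle point; the second has six and five; in both the first count equals the number of bonds to hydrogen atoms; in the second reaction one bond to hydrogen breaks, C4-H4, and one such mode is missing at the saddle point; in the first reaction none breaks and none is missing. With the hydrogen count in hand, the modes above 2,500 cm-1 move the first reaction's barrier by +0.2 and the second's by -4.7 kcal/mol: the second reaction's part is the lower by 4.9 kcal/mol; all other modes together move the first's by -2.2 and the second's by +2.2 kcal/mol. For the open chain with its isobutyl group, the first reaction loses no such mode; there all other modes together take 2.2 kcal/mol. About our pair, one carbon shift in a chain and one hydrogen shift in a ring, one count remains: in 79 of 100 pairs of this kind the zero-point step is the lower where a hydrogen is among the atoms whose bonds form or break; in this pair the two steps are about the same.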